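At the reactant end of the path the carbon chain is open, and its double bonds stand where the left side of the reaction shows them: `FC(F)(F)O[C:1](/[CH:2]=[CH:9]/CCC[CH:7]=[CH2:8])=[CH2:4]>>FC(F)(F)O[C:1]1=[CH:2][C@H:9]2CCC[C@@H:7]2[CH2:8][CH2:4]1`. As drawn, from left to right, this step is an intramolecular Diels-Alder reaction. On the left, C1 carries the trifluoromethoxy group through its oxygen and holds a double bond to the methylene end C4. A single bond joins C1 to C2, and C2 holds a double bond to C9. These four carbons, C4, C1, C2 and C9, make up the diene. From C9 a tether of three methylene groups runs to C7, and C7 holds a double bond to the terminal methylene carbon C8.

The right side of the reaction needs two new bonds: C9-C7 forms, and C4-C8 forms. C1-C2 rises to a double bond. C2-C9 drops to a single bond, as do C1-C4 and C7-C8. The product as drawn holds a six-membered ring fused to a five-membered ring. The ring bearing the trifluoromethoxy group runs through C1, C2, C9, C7, C8 and C4, and the other ring is made up of C9, C7 and the three methylene carbons of the tether. The two rings share C9-C7. The drawing leaves open the energy of this change and the position of its transition state.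

Throughout, energies are given in electronic energy at B3LYP-D3(BJ)/def2-SVP in the gas phase, unless something else is named, and a barrier is counted from the minimum at the reactant end of the path. In the same way, bond orders are Wiberg bond orders in the IAO basis.

Where on the path does the transition state lie? The transition state comes at 46% of the stretch of the path in which the bonds change. Judged by how far the bond changes have come, the transition state is early. The path runs in one stage.

How long are C9-C7 and C4-C8 at that saddle point, and what bond orders do they carry? In the calculation, at 46% of the stretch of the path in which the bonds change the electronic energy at B3LYP-D3(BJ)/def2-SVP in the gas phase is 19.8 kcal/mol above the minimum at the reactant end of the path, with C9-C7 at 2.22 Å (bond order 0.35), C4-C8 at 2.24 Å (0.39). C4-C8 and C9-C7 are about equally far along at the transition state.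

How high is the barrier? The step has a barrier in electronic energy above the minimum at the reactant end of the path at B3LYP-D3(BJ)/def2-SVP in the gas phase that comes to 19.8 kcal/mol. Beside it stands a barrier in electronic energy above the minimum at the reactant end of the path at ωB97M-V/def2-TZVP//B3LYP-D3(BJ)/def2-SVP in the gas phase that comes to 24.6 kcal/mol.

C9-C7 and C4-C8 are again the bonds to look at on the far side of the saddle point: at 98% of the stretch of the path in which the bonds change the electronic energy at B3LYP-D3(BJ)/def2-SVP in the gas phase is 20.0 kcal/mol below the minimum at the reactant end of the path, with C9-C7 at 1.67 Å (bond order 0.91), C4-C8 at 1.66 Å (0.95). The point at 98% of that stretch is not the path's end: its energy stands 16.1 kcal/mol above the minimum at the product end of the path. The step has a -36.1 kcal/mol reaction energy in electronic energy between the minima at the two ends of the path at B3LYP-D3(BJ)/def2-SVP in the gas phase.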